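The drawn reaction, `C[C:8](=[CH2:4])[C:5](C)=[O:9].C1C[CH:7]=[CH:6]1>>C[C:8]1=[C:5](C)[O:9][C@@H:7]2CC[C@@H:6]2[CH2:4]1`, places a methyl group on C8 and a second methyl group on C5, while C6 and C7 each bear one hydrogen and one ring methylene group. As drawn, from left to right, this step is a hetero-Diels-Alder reaction of a heterodiene with an alkene.

The heterodiene is `C[C:8](=[CH2:4])[C:5](C)=[O:9]`: O9 is doubly bonded to C5, C5 is singly bonded to C8, and C8 is doubly bonded to the methylene end C4. The four atoms O9, C5, C8 and C4 thus form the reacting chain, with the oxygen at one terminus and C4, bearing two hydrogens, at the other. The alkene is `C1C[CH:7]=[CH:6]1`, a ring of four carbons whose double bond joins C6 to C7; the two remaining ring atoms are methylene groups, and their bonds stay as drawn.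

Two bonds form: C4-C6 joins the methylene end of the heterodiene to one alkene carbon, and O9-C7 joins the oxygen to the other. C4-C8 drops to a single bond, as do C5-O9 and C6-C7, and C8-C5 rises to a double bond. The product, `C[C:8]1=[C:5](C)[O:9][C@@H:7]2CC[C@@H:6]2[CH2:4]1`, holds a new six-membered ring containing O9, fused along C6-C7 to the four-membered ring; its double bond, C8-C5, bears the two methyl groups, and O9 now links C5 to C7. The transition state of this step is exo, and at this saddle point the reacting atoms form a ring of six atoms.

The geometries come from B3LYP-D3(BJ)/def2-SVP; the barriers, electronic energies in the gas phase, count from the separated molecules. The barrier of this step: 24.4 kcal/mol at M06-2X/def2-TZVP; 24.3 kcal/mol at ωB97M-V/def2-TZVP; the move, -0.1 kcal/mol. The class's own record, 153 steps computed alike: a median move of +0.4 kcal/mol, eight of ten from 0.0 kcal/mol to +0.8 kcal/mol: this step lies under the lower end of that span. The class's median move, +0.4 kcal/mol, is small: what counts on a next step of this class computed alike is the allowance: the barrier at M06-2X/def2-TZVP with the median added came within 0.4 kcal/mol of the barrier at ωB97M-V/def2-TZVP in eight of ten or more of these steps. For this step the sum did not come within the allowance: 24.8 kcal/mol, 0.5 kcal/mol from its barrier at ωB97M-V/def2-TZVP.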